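`FC(F)(F)[C:1]#[N+:4][O-:8].C/[CH:7]=[N:6]/c1ccc(Cl)cc1`

Notes for later, starting at the reacting atoms. A trifluoromethyl group sits on C1 of `FC(F)(F)[C:1]#[N+:4][O-:8]`, the carbon end of the chain C1, N4, O8, and no further group sits on N4 or O8. In `C/[CH:7]=[N:6]/c1ccc(Cl)cc1` a methyl group and one hydrogen sit on C7, and a para-chlorophenyl group sits on N6, drawn on the opposite side of the N6-C7 double bond from the methyl group. The product as drawn is `C[C@@H:7]1[O:8][N:4]=[C:1](C(F)(F)F)[N:6]1c1ccc(Cl)cc1`.

As drawn, from left to right, this step is a 1,3-dipolar cycloaddition of a nitrile oxide to an imine.

Charges as drawn: N4 carries a formal plus and O8 a formal minus, and C1-N4 is a triple bond. The imine has no formal charges, and its one double bond links N6 and C7. Two bonds form. C1-N6 joins the carbon end of the nitrile oxide to the imine nitrogen, and O8-C7 joins the oxygen end to the imine carbon. On the product side C1-N4 is drawn as a double bond, and N6-C7 drops to a single bond.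

New in the product is a five-membered ring, running C1, N4, O8, C7, N6 and back to C1, and it has no formal charges. C1 now bears the trifluoromethyl group, N4 and N6. N6 bears the aryl group, C1 and C7. C7 bears the methyl group, its hydrogen, O8 and N6, and is drawn as a stereocentre of one defined hand.

Counted from the separated molecules; in this class two molecules meet at the saddle point; all at B3LYP-D3(BJ)/def2-SVP in the gas phase, the geometries and harmonic frequencies too. Zero-point energy is what a molecule's vibrations keep at absolute zero; a barrier takes in its change from starting point to saddle point. This reaction's barrier: 2.4 kcal/mol in electronic energy, 2.9 kcal/mol with zero-point energy; the correction is +0.5 kcal/mol. In the 57 reactions counted for this class the median correction is +0.8 kcal/mol, four in five from +0.5 kcal/mol to +1.4 kcal/mol. For a further reaction of the class: its electronic barrier plus 0.8 kcal/mol, margin 0.6 kcal/mol: enough in at least four of five counted reactions. Here: 2.4 kcal/mol plus 0.8 kcal/mol makes 3.2 kcal/mol, against 2.9 kcal/mol computed: 0.3 kcal/mol apart, inside the margin.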